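Which bonds have to be made and broken in this step, and how does its barrier compare between two kinds of calculation?

The bond to be made in `c1cncc(-c2ccc[c:6]([N:3]=[N+:4]=[N-:8])[n:5]2)c1>>c1cncc(-c2ccc[c:6]3[n:3][n:4][n:8][n:5]23)c1` is N5-N8; no bond is broken as drawn, and C6-N3 gains double-bond character. The step drawn here, read from left to right, is an azide-tetrazole ring closure.

Take the reactant atom by atom. It is a pyridine ring with a substituent on each of the two carbons that flank its ring nitrogen, N5. C6 carries the azide group, a chain of three nitrogens. N3 is the chain atom bonded to C6, N4 is the middle atom with a formal positive charge, and N8 is the end atom with a formal negative charge. As drawn, C6-N3 is a single bond and N4-N8 is a double bond. The other carbon next to N5 carries a second pyridine ring, attached through a carbon that is separated from that ring's nitrogen by one further carbon. This second ring holds none of the labelled atoms, and the three remaining carbons of the azide-bearing ring carry hydrogen. N5 has two ring bonds and no substituent, and N8 is bonded to N4 alone.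

Count along the path from N5 through C6, N3 and N4: N8 is the fifth atom, so joining N8 to N5 closes a ring of five atoms. The product has this new five-membered ring of four nitrogens and one carbon, and it shares C6 and N5 with the six-membered ring. N5 now bears three ring bonds, N8 bears N4 and N5, and no formal charges are drawn.

Counted from the reactant at its lowest located minimum: electronic energies, gas phase, geometries from B3LYP-D3(BJ)/def2-SVP throughout. Between B3LYP/def2-SVP and B3LYP-D3(BJ)/def2-SVP this step's barrier moves by -1.1 kcal/mol: from 21.9 kcal/mol to 20.8 kcal/mol. Among the 355 steps of its class computed alike the median move is -0.6 kcal/mol; between -1.0 kcal/mol and -0.5 kcal/mol lie eight of ten: this step lies under the lower end of that span. The barrier at B3LYP/def2-SVP with the class's median added came within 0.4 kcal/mol of the barrier at B3LYP-D3(BJ)/def2-SVP in eight of ten or more of these steps: allow for as much on a next step of the class. Tried on this step: 21.3 kcal/mol expected, 20.8 kcal/mol found at B3LYP-D3(BJ)/def2-SVP: off by 0.5 kcal/mol, outside the allowance.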